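A: How far can the median of a class stand in for one of its members? I have a case to try it on.
B: Start with the structures.
A: The reactant is `N#C[C@@H](N)CCO`, with labels `N[C@@H:9](CCO)[C:6]#[N:8]`. C9 is a stereocentre that carries an amino group, a hydroxyethyl chain and the cyano carbon C6, which is triply bonded to N8. The product is `[C-]#[N+][C@@H](N)CCO`, with labels `N[C@@H:9](CCO)[N+:8]#[C-:6]`. There C9 is bonded to N8, N8 has a formal positive charge and the terminal C6 a formal negative one.
B: So the two-atom unit turns end for end on C9. Which bonds change?
A: Two of them. C9-C6 breaks, and C9-N8 forms. The triple bond between C6 and N8 is drawn the same on both sides. The reacting atoms C9, C6 and N8 form a ring of three atoms at the transition state.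
B: The amino group and the chain are untouched in the drawings?
A: Yes, they are drawn alike in reactant and product.
B: Then the class. What makes it one, and over what is it counted?
A: I will take the two points in turn.
What makes these reactions one class: C9-N8 forms, and C9-C6 breaks; one reactant molecule; the data set of Grambow, Pattanaik and Green, computed anew at B3LYP-D3(BJ)/def2-SVP. Nothing else is shared by rule.
The numbers of the class are counted over 49 of the reactions of this class from the data set of Grambow, Pattanaik and Green that we have computed anew, drawn by lot, each with a path of our own that joins its two ends.
B: Before an energy comes up, fix the convention.
A: Gladly: unless something else is named, an energy here is an electronic energy at ωB97M-V/def2-TZVP on geometries from B3LYP-D3(BJ)/def2-SVP in the gas phase, and a barrier is counted from the minimum at the reactant end of the path.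
B: How high do the members lie?
A: The count over them yields a median barrier of the class of 58.4 kcal/mol in electronic energy above the minimum at the reactant end of the path. Toward the upper end stands a 90th-percentile barrier of the class of 62.9 kcal/mol. As for the energy balance, the card has a median reaction energy of the class of 20.3 kcal/mol in electronic energy.
B: The median is a statement about the collection and is not the barrier of this molecule. What does the card say for this one?
A: Here the class card's estimate of 58.4 kcal/mol for the barrier in electronic energy above the minimum at the reactant end of the path at ωB97M-V/def2-TZVP//B3LYP-D3(BJ)/def2-SVP in the gas phase, made without this reaction, came out 16.6 kcal/mol too high.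
B: And how does such an estimate do across the reactions that were counted?
A: The test of the card on itself ends with a mean absolute error of 6.3 kcal/mol for the card's own estimate of the barrier in electronic energy (the median of the other members), each member left out in turn.
B: Now the case's own energies.
A: For this molecule the saddle-point search yields a barrier of 41.8 kcal/mol in electronic energy above the minimum at the reactant end of the path at ωB97M-V/def2-TZVP//B3LYP-D3(BJ)/def2-SVP in the gas phase. From one end of the path to the other there is a reaction energy of 15.8 kcal/mol in electronic energy between the minima at the two ends of the path at ωB97M-V/def2-TZVP//B3LYP-D3(BJ)/def2-SVP in the gas phase.
B: That leaves the geometry. Where do the two bonds stand in the class?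
A: For the forming bond the card has a median C9-N8 length of 1.85 Å at the transition states of the class and a 90th-percentile C9-N8 length of 2.04 Å. For the breaking bond it has a 90th-percentile C9-C6 length of 2.01 Å.
B: And the card's estimates for this saddle point?
A: For the forming bond, the class card's estimate of 1.85 Å for C9-N8 at the transition state, made without this reaction, came out 0.65 Å too short. For the breaking bond, the class card's estimate of 1.80 Å for C9-C6 at the transition state, made without this reaction, came out 0.66 Å too short.
B: What are the distances themselves?
A: The optimised saddle point has lengths of 2.50 Å for C9-N8 and 2.46 Å for C9-C6 at the transition state.
B: Where on the path does that point lie?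
A: In the calculation, this is a central transition state.
B: Which of the two bonds has come further there? Say what the gauge is.
A: On the gauge, by bond order is meant the Wiberg bond order in the IAO basis, at B3LYP-D3(BJ)/def2-SVP. By that gauge, at the transition state, C9-C6 is further along than C9-N8.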